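What sits at the reacting atoms of this step, and which bonds are new and which are gone on the product side? In `[CH2:9]=[O+:7][O-:6].O=C/[CH:3]=[CH:5]/c1ccco1>>O=C[C@H:3]1[O:6][O:7][CH2:9][C@@H:5]1c1ccco1`, the alkene carbon C3 carries a formyl group and one hydrogen, and the alkene carbon C5 carries one hydrogen and a furan ring, attached through the ring carbon next to the furan oxygen. As drawn, from left to right, this step is a 1,3-dipolar cycloaddition of a carbonyl oxide to an alkene. The carbonyl oxide has a methylene end, C9, doubly bonded to O7. O7 bears the formal positive charge and is singly bonded to the terminal O6, which bears the formal negative charge. The other reactant is an unsaturated aldehyde, with the formyl group and the furan ring trans across C5-C3 as drawn. The product carries no formal charges. It is a five-membered ring of three carbon atoms and two neighbouring oxygen atoms. Two bonds form: C9-C5 joins the methylene end to the carbon bearing the furan ring, and O6-C3 joins the terminal oxygen to the carbon bearing the formyl group. C9-O7 drops to a single bond, and C5-C3 drops to a single bond. C3 and C5 are stereocentres in the product as drawn.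

Reaction energies are differences between the separate, relaxed molecules of the two sides; the comparison is of electronic energies in the gas phase; the geometries come from B3LYP-D3(BJ)/def2-SVP and stay the same at both levels. The reaction energy of this step is -56.6 kcal/mol at B3LYP-D3(BJ)/def2-SVP, -49.1 kcal/mol at B3LYP-D3(BJ)/def2-TZVP, a shift of +7.5 kcal/mol. Within the class, over 241 counted steps, the shift has a median of +7.1 kcal/mol, eight of ten from +6.5 kcal/mol to +8.1 kcal/mol; this step, one of those counted, lies inside that span. For a further step in this class, the estimate of the reaction energy at B3LYP-D3(BJ)/def2-TZVP is the value at B3LYP-D3(BJ)/def2-SVP plus 7.1 kcal/mol; 1.0 kcal/mol is the margin (how far that span reaches from its median); what the margin covers is the shift's spread among the counted steps, not the error of either level. Applied to this step, the rule turns -56.6 kcal/mol into -49.5 kcal/mol (plus 7.1 kcal/mol), where B3LYP-D3(BJ)/def2-TZVP gives -49.1 kcal/mol, a gap of 0.4 kcal/mol, inside the margin. On the same geometries the more reliable ωB97M-V/def2-TZVP gives this step a reaction energy of -63.6 kcal/mol.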